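`C[S@@H+:4][Si-:8](c1cc(F)cc(F)c1)c1cc(F)cc(F)c1`

Notes for later, starting from the drawing. On the left, S4 carries a methyl group and H4, and it bears a formal plus charge. S4 is bonded to Si8, which bears a formal minus charge and two difluorophenyl rings, each ring with two fluorine atoms. Counting neighbours, Si8 has three as drawn: S4 and one carbon from each ring. S4 also has three: the methyl carbon, H4 and Si8.

The whole step as drawn: `C[S@@H+:4][Si-:8](c1cc(F)cc(F)c1)c1cc(F)cc(F)c1>>C[S:4][SiH:8](c1cc(F)cc(F)c1)c1cc(F)cc(F)c1`

Reading across the arrow, Si8-H4 forms and S4-H4 breaks. On the right, Si8 has four neighbours, S4 has two, and both formal charges are gone. Si8-S4 is drawn single on both sides. The methyl group and the two rings stay where they are in the drawing, and H4 is the one atom that changes partner.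

The step drawn here, read from left to right, is a shift of a hydrogen from sulfur to silicon in the Lewis adduct of a silylene with a single thiol molecule, the second half of the insertion into the S-H bond, computed in the gas phase.

The saddle point and the minima on both sides were optimised at B3LYP-D3(BJ)/def2-SVP, and every other level in these notes is a single point on those geometries. So there are three things to pin down. How high is the barrier at each level? What reaction energy does each level give? How far does each barrier stand from the one at the geometry's own level?

What follows is electronic energy at B3LYP-D3(BJ)/def2-SVP in the gas phase, with each barrier counted from the reactant at its lowest located minimum, wherever nothing else is named. For the reference value, the optimised structures give a barrier of 14.3 kcal/mol above the reactant at its lowest located minimum, in electronic energy at B3LYP-D3(BJ)/def2-SVP in the gas phase. The three remaining levels carry one functional name and differ by basis set, so I go through them one basis set after another. The first single point gives a barrier of 17.3 kcal/mol above the reactant at its lowest located minimum, in electronic energy at M06-2X/6-31G(d)//B3LYP-D3(BJ)/def2-SVP in the gas phase. The next basis set brings a barrier of 17.3 kcal/mol above the reactant at its lowest located minimum, in electronic energy at M06-2X/6-311+G(d,p)//B3LYP-D3(BJ)/def2-SVP in the gas phase. The last of the three gives a barrier of 16.5 kcal/mol above the reactant at its lowest located minimum, in electronic energy at M06-2X/def2-TZVP//B3LYP-D3(BJ)/def2-SVP in the gas phase.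

Now the product end of the path, with the levels in the same sequence. The geometry's own level has a -45.8 kcal/mol reaction energy between the reactant and the product, each at its lowest located minimum, in electronic energy at B3LYP-D3(BJ)/def2-SVP in the gas phase. The first single point comes to a -48.7 kcal/mol reaction energy between the reactant and the product, each at its lowest located minimum, in electronic energy at M06-2X/6-31G(d)//B3LYP-D3(BJ)/def2-SVP in the gas phase. The next one has a -45.2 kcal/mol reaction energy between the reactant and the product, each at its lowest located minimum, in electronic energy at M06-2X/6-311+G(d,p)//B3LYP-D3(BJ)/def2-SVP in the gas phase. The last one stands at a -47.4 kcal/mol reaction energy between the reactant and the product, each at its lowest located minimum, in electronic energy at M06-2X/def2-TZVP//B3LYP-D3(BJ)/def2-SVP in the gas phase.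

Back to the saddle point for the third question, level by level. Starting with the first basis set, going from B3LYP-D3(BJ)/def2-SVP to M06-2X/6-31G(d)//B3LYP-D3(BJ)/def2-SVP, in electronic energy in the gas phase, raises the barrier, counted from the reactant at its lowest located minimum, by 3.0 kcal/mol. With the next one, going from B3LYP-D3(BJ)/def2-SVP to M06-2X/6-311+G(d,p)//B3LYP-D3(BJ)/def2-SVP, in electronic energy in the gas phase, raises the barrier, counted from the reactant at its lowest located minimum, by 3.0 kcal/mol. And for the last, going from B3LYP-D3(BJ)/def2-SVP to M06-2X/def2-TZVP//B3LYP-D3(BJ)/def2-SVP, in electronic energy in the gas phase, raises the barrier, counted from the reactant at its lowest located minimum, by 2.2 kcal/mol.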